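The drawing to read is `C[C:9]#[CH:5].N/[N:6]=[CH:8]\[CH3:2]>>C[C:9](=[CH2:5])[N:6](N)[CH:8]=[CH2:2]`, where partner A is `[CH3:2]/[CH:8]=[N:6]\N`, which bears C2, H2, N6 and C8, and partner B is `[CH:5]#[C:9]C`, which bears C5 and C9. The forecaster thought of an ene-type transfer at first sight, with partner A as the ene part and partner B as the enophile. By the labels, N6-C9 and C5-H2 form and C2-H2 breaks, while C8-C2 rises to a double bond, N6-C8 drops to a single bond and C9-C5 drops from a triple to a double bond. The reacting atoms H2, C2, C8, N6, C9 and C5 make a ring of six atoms.

The forecaster then turned to the cost of the step. It reasoned that the alkyne had no electron-withdrawing group to help it. It also mistook the hydrogen to be moved for an unactivated methyl hydrogen, though that methyl is α to the N6-C8 double bond. On that view, bending the alkyne toward a ring and breaking a strong carbon-hydrogen bond should be expensive. The amino group on N6 should make that nitrogen a good nucleophile, and that should keep the cost short of the highest extremes. The forecaster guessed a single figure for the barrier on those grounds.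

The forecaster next asked where the transition state would sit. It reasoned that two single bonds would form at the cost of one single bond and one part of the triple bond. A conjugated product should also help, so the reaction should be exothermic. That should pull the transition state toward the reactant side, but only weakly. The hydrogen should sit roughly midway between C2 and C5. The forecaster concluded that the transition state would be central. It also guessed one length for the stretched C2-H2 bond and one for the forming C5-H2 bond, with the forming bond expected to be the longer of the two.

Now to the energies: what follows is electronic energy at ωB97M-V/def2-TZVP on geometries from B3LYP-D3(BJ)/def2-SVP in the gas phase wherever nothing else is named, with each barrier counted from the complex of the two partners. The calculation finds a barrier in electronic energy above the complex of the two partners at ωB97M-V/def2-TZVP//B3LYP-D3(BJ)/def2-SVP in the gas phase that comes to 49.3 kcal/mol. The blind forecast of 36.0 kcal/mol for the barrier in electronic energy above the complex of the two partners at ωB97M-V/def2-TZVP//B3LYP-D3(BJ)/def2-SVP in the gas phase lies 13.3 kcal/mol under the calculated value. For the step as a whole, the computed figure is a -22.4 kcal/mol reaction energy in electronic energy between the minima at the two ends of the path at ωB97M-V/def2-TZVP//B3LYP-D3(BJ)/def2-SVP in the gas phase.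

The moving hydrogen comes next. On the side of C5, the optimised structures have C5-H2 at 1.09 Å at the product end of the path and C5-H2 at 1.32 Å at the transition state. The forecast of 1.45 Å for C5-H2 is 0.13 Å longer than the calculated value. On the side of C2, they have C2-H2 at 1.10 Å at the reactant end of the path and C2-H2 at 1.51 Å at the transition state. The forecast of 1.32 Å for C2-H2 is 0.19 Å shorter than the calculated value. The link between nitrogen and carbon shows N6-C9 at 2.31 Å, with N6-C9 at 1.41 Å at the product end of the path.

How far have the bonds come? By bond order is meant the Wiberg bond order in the IAO basis, by charge the IAO charge, at B3LYP-D3(BJ)/def2-SVP. The three bonds that form or break have a C5-H2 bond order of 0.52 at the transition state, an N6-C9 bond order of 0.27 and a C2-H2 bond order of 0.38. The other three links of the ring show a C8-C2 bond order of 1.35, an N6-C8 bond order of 1.51 and a C9-C5 bond order of 2.33. C5-H2 has made 55% of its change in bond order, and C2-H2 has made 60% of its change in bond order. N6-C9 has made 25% of its change in bond order. C5-H2 is further along than N6-C9 at the transition state, and at the transition state, C2-H2 is further along than N6-C9. On average the three forming and breaking bonds stand at 47% of their change in bond order at the transition state, and the calculation adds a synchronicity of 0.77 at the transition state. The blind forecast that the transition state would be central holds: the saddle point is central.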